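At the reactant end of the path, before any bond has started to change, the step stands as `COC/[N:7]=[CH:4]/[CH:9]=[N+:6]=[N-:2]>>COC[n:7]1[cH:4][cH:9][n:6][n:2]1`. The step drawn here, read from left to right, is a ring closure of an alpha-diazoimine to a 1,2,3-triazole.

The reactant, `COC/[N:7]=[CH:4]/[CH:9]=[N+:6]=[N-:2]`, is an open chain with no ring anywhere in it. Reading from the left, a methyl group is joined to an oxygen atom, that oxygen to a methylene carbon, and the methylene carbon to N7. Of the five reacting atoms, N7 alone carries this methoxymethyl group. N7 is doubly bonded to C4, and this double bond is the imine of the reactant. C4 bears one hydrogen and is singly bonded to C9. C9 also bears one hydrogen, and it carries the diazo group, made up of N6 and N2. It is doubly bonded to N6, and N6 is doubly bonded in turn to N2, the terminal atom of the chain. N6 and N2 carry no substituent. N6 has a formal positive charge and N2 a formal negative one; these are the only charges drawn, and the molecule as a whole is neutral.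

Counted along the chain, the reacting atoms run N7, C4, C9, N6, N2. The two ends of this run are N7 and N2, so joining them closes a ring. The product, `COC[n:7]1[cH:4][cH:9][n:6][n:2]1`, is that five-membered ring, with its members in the same sequence. The methoxymethyl group stays on N7, one hydrogen stays on each of C4 and C9, and N2 stays bonded to N6. No atom is gained or lost, so reactant and product are isomers, and the product is drawn with no formal charges.

Between these two structures, one new bond appears: N7-N2 forms. No bond breaks. The rest of the change lies in bond orders within the chain that becomes the ring. N7-C4, a double bond in the reactant, drops to a single bond. C4-C9, a single bond in the reactant, gains double-bond character, and C9-N6 drops from a double to a single bond. What remains to ask is where the saddle point of the step lies between these two ends.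

Counted from the minimum at the reactant end of the path, the energies are electronic, at B3LYP-D3(BJ)/def2-SVP in the gas phase; how far a bond has come is measured by the share made of its change in Wiberg bond order from end to end of the path. 8.1 kcal/mol up to the saddle point, -22.1 kcal/mol from end to end of the path. At the saddle point N7-N2 measures 2.24 Å (bond order 0.33). The 54 steps of its class, computed alike, have a median of 20% for how far the forming bond has come at the saddle point, and eight of ten lie between 16% and 23%; here it is 23%: this step lies at the upper edge of that span. Cut in two at their median reaction energy, -22.4 kcal/mol, these steps part so: the more downhill half has its saddle points at a median of 19%, the other half at 21%: in this class the bonds have come less far at the saddle points of the more downhill steps; this step is of the less downhill half. From class to class: of the 87 classes computed alike, the third whose median reaction energies are the most downhill (-107.9 kcal/mol to -31.5 kcal/mol) has its classes' saddle points at a median of 27%, the middle third 39%, the third at the uphill end (-9.5 kcal/mol to +39.7 kcal/mol) 51%; this step's class, at -22.4 kcal/mol, is of the middle third; for related steps textbooks know this direction, the more downhill the earlier the saddle point, as the Hammond postulate.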